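Shown `Fc1c(F)c(F)c([N:2]=[N+:1]=[N-:5])c(F)c1F.C[C:4](C=O)=[CH2:6]>>C[C@@:4]1(C=O)[N:2](c2c(F)c(F)c(F)c(F)c2F)[N:1]=[N:5][CH2:6]1`, the forecaster thought of the two molecules as meeting end to end, with their orbital lobes deciding which new bond would be the shorter. The step drawn here, read from left to right, is a 1,3-dipolar cycloaddition of an azide to an alkene. Partner A is `[N-:5]=[N+:1]=[N:2]c1c(F)c(F)c(F)c(F)c1F`, which bears N1, N2 and N5, and partner B is `[CH2:6]=[C:4](C)C=O`, which bears C4 and C6.

Start with what the drawing alone shows. N2 carries the pentafluorophenyl ring. C4 carries a methyl group and the aldehyde group, and C6 is the methylene end. N2-C4 and N5-C6 are the two bonds that form, and the product holds a five-membered ring of N2, N1, N5, C6 and C4.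

What can be argued from that much? The forecaster reasoned that the largest lobes would lie on N5 and C6. That should leave N5-C6 the shorter of the two forming bonds at the saddle point. The forecaster argued that N2-C4 would stay longer because it would join the aryl-bearing nitrogen to the fully substituted C4 with a weaker orbital match. On the height of the climb, the forecaster reasoned that bending the linear azide should cost real energy. It reasoned that the aryl group would offset part of the activation from the aldehyde group, and it expected the methyl group on C4 to add resistance. The forecaster reasoned that a strongly exothermic step should place the saddle point somewhat before the midpoint. Yet it judged the saddle point central because one bond would already be well formed.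

Three things now have to be known: the lengths, the degree of bonding and the height. The optimised structure is a saddle point with a single imaginary frequency of 380i cm-1. Its geometry has N2-C4 at 2.23 Å at the transition state; the forecast of 2.35 Å for N2-C4 turned out 0.12 Å too long, which counts as a hit. At the methylene end, the same structure has N5-C6 at 1.99 Å; the forecast of 2.08 Å for N5-C6 turned out 0.09 Å too long, which counts as a hit.

Where must these two bonds end up? The ring closes with N2-C4 at 1.48 Å at the product end of the path and N5-C6 at 1.48 Å.

Distances say nothing direct about bonding, so what do the bond orders say? For that question, the charges are IAO charges and the bond orders are of Wiberg's kind, in the IAO basis, at B3LYP-D3(BJ)/def2-SVP. The saddle point carries a bond order of 0.25 for N2-C4 at the transition state and a bond order of 0.46 for N5-C6. The remaining bonds of the reacting atoms carry numbers of their own: a bond order of 1.36 for N2-N1, a bond order of 2.07 for N5-N1 and a bond order of 1.42 for C4-C6.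

How much of the whole change does that represent? Bond by bond, N2-C4 has made 27% of its change in bond order, and N5-C6 has made 46% of its change in bond order. The two forming bonds have made 37% of their change in bond order on average, with a synchronicity of 0.75 at the transition state. On the position of the saddle point along the path, the blind forecast that the transition state would be central does not hold: the saddle point is early.

That leaves the energy, and the convention has to be fixed before any figure means anything: here the level is ωB97M-V/def2-TZVP//B3LYP-D3(BJ)/def2-SVP in the gas phase, energies are told in enthalpy and a barrier is measured from the separated molecules, save where something else is named. What does each molecule pay to reach its saddle-point shape? The calculation assigns 23.6 kcal/mol of electronic energy to distort partner A into its transition-state shape at B3LYP-D3(BJ)/def2-SVP in the gas phase. The second cost is 7.9 kcal/mol of electronic energy to distort partner B into its transition-state shape at B3LYP-D3(BJ)/def2-SVP in the gas phase. Set against these costs stands an electronic interaction energy of -21.6 kcal/mol between the two distorted partners at the transition state at B3LYP-D3(BJ)/def2-SVP in the gas phase. The step as a whole comes to a -25.3 kcal/mol reaction energy between the separate, relaxed molecules of the two sides, in enthalpy at ωB97M-V/def2-TZVP//B3LYP-D3(BJ)/def2-SVP in the gas phase.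

How high, then, is the climb, and how firmly can one figure be trusted? Level after level on the same structures (the saddle point and the minima on both sides, from B3LYP-D3(BJ)/def2-SVP), the barrier in enthalpy above the separated molecules in the gas phase reads 10.4 kcal/mol at B3LYP-D3(BJ)/def2-SVP, 15.1 kcal/mol at B3LYP-D3(BJ)/def2-TZVP, 16.2 kcal/mol at ωB97X-D/6-311+G(d,p), 19.8 kcal/mol at ωB97X-D/def2-TZVP and 17.3 kcal/mol at ωB97M-V/def2-TZVP. The blind forecast of 20.0 kcal/mol for the barrier in enthalpy above the separated molecules at ωB97M-V/def2-TZVP//B3LYP-D3(BJ)/def2-SVP in the gas phase turned out 2.7 kcal/mol too high.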